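`C[C:9]1=[CH:4]C[CH:7]=[CH:5]1.FC(F)(F)[CH:3]=[O:2]`

Put yourself in the forecaster's seat, with only two drawings in front of you. The forecaster thought at once of a ring closure in which a carbonyl group adds across the ends of a cyclic diene. Look at the drawings yourself. A five-membered carbon ring carries two double bonds and a methyl group on C9. An aldehyde carries a trifluoromethyl group on C3. To have names for them: partner A is `C[C:9]1=[CH:4]C[CH:7]=[CH:5]1`, which bears C4, C5, C7 and C9, and partner B is `[O:2]=[CH:3]C(F)(F)F`, which bears O2 and C3. In the product a new bond C4-C3 forms and a new bond C7-O2 forms, and the result is a bicyclic ether.

How did the reasoning go from there? The forecaster reasoned that the trifluoromethyl group pulls on the carbonyl carbon and makes C3 strongly electrophilic. It reasoned that the methyl group on C9 pushes electron density toward the neighbouring end C4. The meeting of these two carbons should therefore be the advanced part of the transition state, and the forecaster expected a compact distance there. The oxygen was thought to be the poorer partner, so the forecaster expected the carbon-oxygen contact to stay clearly longer. The forecaster argued that one advanced bond and one retarded bond would average out to a central transition state. For the height of the climb, the forecaster reasoned that the pull of the trifluoromethyl group and a diene locked in the right shape should make the barrier lower than that of a plain alkene partner.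

Now to the calculation, one thing at a time. What does the saddle point look like? The reacting atoms form a ring of six atoms there, in the exo arrangement, and the path runs in one stage. Take the carbon-carbon contact. The optimised structure has C4-C3 measuring 1.93 Å at the transition state. On that distance, the forecast of 2.05 Å for C4-C3 came out 0.12 Å too long, which counts as a hit. And the contact to oxygen? Here you find C7-O2 measuring 2.25 Å. The forecast of 2.45 Å for C7-O2 came out 0.20 Å too long. For scale, the path ends with C4-C3 measuring 1.56 Å at the product end of the path and C7-O2 measuring 1.47 Å.

Lengths are one measure; how far have the bonds come electronically? A word on terms: by bond order is meant the Wiberg bond order in the IAO basis, by charge the IAO charge, at B3LYP-D3(BJ)/def2-SVP. With that settled, C4-C3 stands at 53% of its change in bond order at the transition state, while C7-O2 stands at 27% of its change in bond order. You can also ask for the mean: on average the two forming bonds stand at 40% of their change in bond order. Where along the path does that place the saddle point? The blind forecast that the transition state would be central does not hold: the transition state is early. Electrons have moved between the molecules too: partner A has given up 0.36 e of charge at the transition state.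

What remains is the height of the climb. Before any energy you need the convention: the level is ωB97M-V/def2-TZVP//B3LYP-D3(BJ)/def2-SVP in the gas phase and the energies are given in enthalpy, unless something else is named; a barrier is counted from the separated molecules. How does the climb come about? Bending the molecules has its price: the electronic distortion energy of partner A at B3LYP-D3(BJ)/def2-SVP in the gas phase, 19.9 kcal/mol, is larger than that of partner B, 17.2 kcal/mol. Against this stands an electronic interaction energy of -31.6 kcal/mol between the two distorted partners at the transition state at B3LYP-D3(BJ)/def2-SVP in the gas phase. Does a surrounding medium matter? According to the continuum model, going from the gas phase to a conductor-like polarizable continuum model of acetonitrile at B3LYP-D3(BJ)/def2-SVP, in electronic energy, lowers the barrier, counted from the separated molecules, by 1.8 kcal/mol. At the geometry's own method you get a barrier of 6.9 kcal/mol in enthalpy above the separated molecules at B3LYP-D3(BJ)/def2-SVP in the gas phase. The reaction as a whole comes with a -18.2 kcal/mol reaction energy in enthalpy between the separate, relaxed molecules of the two sides at ωB97M-V/def2-TZVP//B3LYP-D3(BJ)/def2-SVP in the gas phase. And the number the class has been waiting for is a barrier of 11.6 kcal/mol in enthalpy above the separated molecules at ωB97M-V/def2-TZVP//B3LYP-D3(BJ)/def2-SVP in the gas phase. As to that height, the blind forecast of 13.0 kcal/mol for the barrier in enthalpy above the separated molecules at ωB97M-V/def2-TZVP//B3LYP-D3(BJ)/def2-SVP in the gas phase came out 1.4 kcal/mol too high, which counts as a hit.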